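I start with the bonds that change. `[Pd:5]([C@H:1]([CH2:6]c1cc(ccc1F)-c1ccnc(c1)C(=O)Nc1ncco1)C(OC)=O)([Cl:2])<-[C:4]1N(C=CN1c1c(C)cc(C)cc1C)c1c(C)cc(C)cc1C>>[PdH:5]<-1(<-[C:4]2N(C=CN2c2c(C)cc(cc2C)C)c2c(cc(cc2C)C)C)(<-[CH:6](c2cc(-c3ccnc(c3)C(Nc3occn3)=O)ccc2F)=[CH:1]1C(OC)=O)[Cl:2]` In the drawing Pd5-H6 forms while C6-H6 breaks; C6 joins Pd5 as part of the bound alkene. The drawing shows a beta-hydride elimination at palladium. Now I look at what sits on the metal. In the starting complex Pd5 carries a dimesityl imidazolylidene carbene and chloride. The drawing omits it, but at the start H6 and C6 are already held by Pd5, an agostic contact. I read the remaining groups. An ester sits on C1. C6 carries a fluorophenyl ring, and that ring leads on to a pyridine, then an amide, then an oxazole. OrbMol v2 (a neural network potential) yielded coordinates and energies.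

A blind forecast came first, and it had a note on the starting form, the drawing and the kind of step, with no number. It reasoned that the start was already a held agostic complex, with the cost of bringing the bond to the metal largely paid, which left only the transfer and pointed to a small barrier. It saw a neutral, electron-poor palladium centre with an open site, able to pull on C6-H6, while the strongly donating carbene opposite C1 weakened the hold on that carbon and eased its change into an alkene carbon. Chloride, a weak donor, lay opposite the incoming H6, which let the hydride attach firmly, and the mesityl wings seemed to matter little in so compact a motion. The ester on C1 invited back-donation from Pd5, and the aryl ring on C6 extended the new double bond, which together kept the product near the start. Yet the forecaster weighed the lost agostic contact and the alkene now facing the carbene, and it settled on a slightly uphill step. From a step that was almost thermoneutral, it placed the saddle point central to late, with Pd5-H6 already near its final hydride length and C6-H6 well stretched.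

Now I turn to the calculation. OrbMol v2 approximates ωB97M-V/def2-TZVPD; a small network taught at this level on similar steps corrected its electronic energies. I set out the scale before I read any energy. The zero is the starting minimum, with gas-phase electronic energy. The path passes through a saddle point 1.4 kcal/mol above the start. The path began from a single initial conformer. I compare that with the forecast. For the barrier the forecast stood at 6.0 kcal/mol, 4.6 kcal/mol too high. Then I go on to the end of the path. Counted from the start, the final form is 5.5 kcal/mol lower. The forecast of 3.0 kcal/mol for end minus start turned out 8.5 kcal/mol too high. I pause over the energies. One barrier of the step, forward or back, lies near the method's error. Electronic energies include no zero-point energy, while a hydrogen moves in this step.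

I follow H6 through the geometry. At the outset C6-H6 is 1.23 Å, at the top 1.62 Å. The guess for C6-H6 at the saddle point, 1.40 Å, lay 0.22 Å too short. Then I watch it arrive on the metal. Pd5-H6 is 1.56 Å at the top and 1.52 Å at the finish. The guess for Pd5-H6 in the transition state, 1.60 Å, came out 0.04 Å too long. I turn to the carbons. Pd5-C6 moves from 2.26 Å at the outset to 2.21 Å at the top. Pd5-C1 stands at 2.12 Å at the top, against 2.04 Å at the outset and 2.23 Å at the finish. At the top C1-C6 is 1.42 Å; it is 1.48 Å at the outset and 1.37 Å at the finish. I finish the metal's bonds with the ligands that stay. Pd5-Cl2 goes from 2.31 Å at the outset to 2.37 Å at the top and to 2.44 Å at the finish. Pd5-C4 runs from 2.06 Å through 2.03 Å at the top to 1.99 Å. Last, I place everything around the metal. At the start C1 stands across Pd5 from C4, at the end the former H6 from Cl2; forms with the ligands rearranged were not computed. At the end the two groups on the bound alkene stand on opposite sides of the double bond.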